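The drawing to read is `COC(=O)[C@H]1[C@H](C(C)=O)[C@@H:2]2[CH:4]=[N:5][C@@:8]1(C)[N:3]=[N:1]2>>COC(=O)[C@H]1[C@H](C(C)=O)[CH:2]=[CH:4][N:5]=[C:8]1C.[N:1]#[N:3]`. On the left, C8 carries a methyl group and is bonded to N5 and to the ring carbon that bears the ester group. C2 carries one hydrogen and is bonded to C4 and to the ring carbon that bears the acetyl group. N1 and N3 form a double-bonded bridge between C2 and C8, and C4 is double-bonded to N5.

The bonds that break are C8-N3 and N1-C2, and N3-N1 leaves as the triple bond of dinitrogen. On the right, C2-C4 has risen to a double bond, C8-N5 has risen to a double bond, and C4-N5 has dropped to a single bond.

As drawn, from left to right, this step is a retro-Diels-Alder loss of dinitrogen from the bicyclic adduct of an azine and an alkene.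

From the structures one would expect the path to run in one stage. The forecaster reasoned that the lone pair of N5 would stabilize an electron deficiency at C8 during the loss of N3. C2 was thought to offer a less stabilized center. C8-N3 should therefore stretch ahead of N1-C2. The forecaster expected a strongly exothermic step since dinitrogen would leave and a conjugated ring would form. Such a step should have an early transition state. The forecaster reasoned that the loss of the bridge and the lone pair on N5 would both ease the climb.

For what comes next, the level is B3LYP-D3(BJ)/def2-SVP in the gas phase and the energies are given in electronic energy, unless something else is named; a barrier is counted from the minimum at the reactant end of the path. The bond orders are of Wiberg's kind, in the IAO basis.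

Take C8-N3 and N1-C2: 5% into the stretch of the path in which the bonds change, the electronic energy at B3LYP-D3(BJ)/def2-SVP in the gas phase stands at 2.2 kcal/mol above the minimum at the reactant end of the path; C8-N3 is 1.61 Å long (bond order 0.83), N1-C2 is 1.61 Å long (0.84).

Where does the transition state lie? The transition state lies at 25% of the stretch of the path in which the bonds change. The blind forecast that the transition state would be early holds: judged by how far the bond changes have come, the transition state is early.

How high is the climb to it? The calculation gives a barrier in electronic energy above the minimum at the reactant end of the path at B3LYP-D3(BJ)/def2-SVP in the gas phase that comes to 6.1 kcal/mol. Beside it stands a barrier in electronic energy above the minimum at the reactant end of the path at ωB97M-V/def2-TZVP//B3LYP-D3(BJ)/def2-SVP in the gas phase that comes to 9.5 kcal/mol. For the height of the climb, the blind forecast of 27.0 kcal/mol for the barrier in electronic energy above the minimum at the reactant end of the path at B3LYP-D3(BJ)/def2-SVP in the gas phase lies 20.9 kcal/mol over the calculated value.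

Do C8-N3 and N1-C2 change one after the other, or side by side? The blind forecast that C8-N3 would change before N1-C2 along the path does not hold: along the path N1-C2 and C8-N3 change together. At the transition state, N1-C2 and C8-N3 are about equally far along. C8-N3 reaches half of its change at 34% of the stretch of the path in which the bonds change, and N1-C2 reaches half of its change at 33% of that stretch.

What shape does the whole path have? The blind forecast that the path would run in one stage holds: the path runs in one stage.

Return to C8-N3 and N1-C2: 52% into the stretch of the path in which the bonds change, the electronic energy at B3LYP-D3(BJ)/def2-SVP in the gas phase stands at 3.8 kcal/mol below the minimum at the reactant end of the path; C8-N3 is 2.06 Å long (bond order 0.24), N1-C2 is 2.10 Å long (0.24). At 52% of that stretch the path is not yet at its end: the energy there lies 33.2 kcal/mol above the minimum at the product end of the path. For the whole step, the calculation finds a reaction energy in electronic energy between the minima at the two ends of the path at B3LYP-D3(BJ)/def2-SVP in the gas phase that comes to -37.0 kcal/mol.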